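A: What can be said about this barrier before anything is computed for this molecule? I propose to begin with the drawings alone. The reactant is `C[C:3](=O)[N:7](C)O[CH:1]=[O:8]` and the product is `C[C:3](=O)[O:8][C@@H:1]1O[N:7]1C`.

B: Then read the bonds off them.

A: In the reactant N7 carries the acetyl carbon C3, a methyl group and an oxygen, and that oxygen carries the formyl carbon C1 with its doubly bonded O8. In the product N7, C1 and the linking oxygen make a ring of three atoms, and O8 holds the acetyl group. So N7-C1 forms, C3-O8 forms, and N7-C3 breaks. The bond C1-O8 drops to a single bond.

B: And the reacting atoms?

A: N7, C1, O8 and C3 form a ring of four atoms at the transition state.

B: Which reactions do you want to lean on, and what makes them comparable?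

A: Here is the description of the set.

What makes these reactions one class: N7-C1 and C3-O8 form, N7-C3 breaks, and C1-O8 changes its bond order; one reactant molecule; the RGD1 data set, computed anew at B3LYP-D3(BJ)/def2-SVP. Nothing else is shared by rule.

The numbers of the class are counted over the 33 reactions of this class from the RGD1 data set that we have computed anew, each with a path of our own that joins its two ends.

B: Before I hear a number from that set, I want the convention for the energies.

A: Gladly: what follows is electronic energy at ωB97M-V/def2-TZVP on geometries from B3LYP-D3(BJ)/def2-SVP in the gas phase wherever nothing else is named, with each barrier counted from the minimum at the reactant end of the path.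

B: How close does such a card come when it is tried on its own members?

A: That test yields a mean absolute error of 6.2 kcal/mol for the card's own estimate of the barrier in electronic energy (the median of the other members), each member left out in turn.

B: Now the anchor itself. Where does the class sit?

A: The card has a median barrier of the class of 67.8 kcal/mol in electronic energy above the minimum at the reactant end of the path. Toward its upper end stands a 90th-percentile barrier of the class of 78.5 kcal/mol. On the other axis it has a median reaction energy of the class of 32.7 kcal/mol in electronic energy.

B: That is a statement about the set. What does it say for our molecule?

A: For this case, the class card's estimate of 68.2 kcal/mol for the barrier in electronic energy above the minimum at the reactant end of the path at ωB97M-V/def2-TZVP//B3LYP-D3(BJ)/def2-SVP in the gas phase, made without this reaction, came out 11.6 kcal/mol too high.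

B: So the calculation for the molecule itself has now been done. What did it find?

A: The path through the four-atom ring has a 56.6 kcal/mol barrier in electronic energy above the minimum at the reactant end of the path at ωB97M-V/def2-TZVP//B3LYP-D3(BJ)/def2-SVP in the gas phase. From end to end it has a reaction energy of 26.7 kcal/mol in electronic energy between the minima at the two ends of the path at ωB97M-V/def2-TZVP//B3LYP-D3(BJ)/def2-SVP in the gas phase.

B: Let us turn to geometry. What lengths does the class offer for the three bonds?

A: Its margins are a 10th-percentile N7-C1 length of 1.45 Å at the transition states of the class, a 90th-percentile C3-O8 length of 1.90 Å and a 90th-percentile N7-C3 length of 1.91 Å.

B: And the card's estimates for this reaction, bond by bond?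

A: For the ring-closing bond, the class card's estimate of 1.49 Å for N7-C1 at the transition state, made without this reaction, came out 0.05 Å too long. For the bond that takes over the acetyl group, the class card's estimate of 1.81 Å for C3-O8 at the transition state, made without this reaction, came out 0.08 Å too short. For the bond that gives it up, the class card's estimate of 1.72 Å for N7-C3 at the transition state, made without this reaction, came out 0.11 Å too short.

B: Give me the calculated lengths side by side.

A: The optimised saddle point has 1.44 Å for N7-C1 and 1.89 Å for C3-O8 and 1.83 Å for N7-C3 at the transition state.

B: How far has each bond come there, and by what yardstick?

A: On the yardstick, by bond order is meant the Wiberg bond order in the IAO basis, at B3LYP-D3(BJ)/def2-SVP. By it, at the transition state, C3-O8 is less advanced than N7-C1, and at the transition state, N7-C3 is less advanced than N7-C1.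

B: And between the two bonds at C3?

A: There, at the transition state, N7-C3 is further along than C3-O8.

B: Where on the path does the saddle point lie?

A: In the calculation, the saddle point is late.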